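`N#Cc1ccc([C@@H:4]2[CH:5]=[CH:1][CH2:3][C:2](=O)[O:7]2)cc1>>N#Cc1ccc(/[CH:4]=[CH:5]\[CH:1]=[CH2:3])cc1.O=[C:2]=[O:7]`

`O=[C:2]1[CH2:3][CH:1]=[CH:5][C@H:4](C2CCCC2)[O:7]1>>O=[C:2]=[O:7].C1CCC(/[CH:4]=[CH:5]\[CH:1]=[CH2:3])C1`

The two reactions drawn here belong to one class: read from left to right, each is a retro-hetero-Diels-Alder loss of carbon dioxide from a 3,6-dihydro-2-pyranone to a diene.

The single change between the two structures is the group on C4. The 4-cyanophenyl member carries a benzene ring there, with a cyano group across that ring from the point of attachment. The cyclopentyl member carries a saturated five-membered carbon ring, joined through one ring carbon. Each starting molecule is a six-membered cyclic ester with one carbon-carbon double bond in the ring. Going round the ring from the ester oxygen O7, one meets C2, which carries the carbonyl oxygen, then the methylene C3, then the double bond C1-C5, then C4, which bears one hydrogen and the group, and then O7 again.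

In both reactions two ring bonds break: C3-C2 and C4-O7. The group sits directly on C4, an end of the breaking C4-O7 bond. No new bond joins two atoms that were apart in the ring. In the drawn products, C3-C1 rises to a double bond, C5-C4 rises to a double bond, O7-C2 rises to a double bond, and C1-C5 drops to a single bond.

Each reaction gives two molecules. C2 and O7, with the carbonyl oxygen, leave as carbon dioxide. The carbons C4, C5, C1 and C3 make up the diene, and C3 is its methylene end. The double bond C5-C4 is drawn cis.

The zero of both barriers is the reactant at its lowest located minimum; the numbers compared are barriers at B3LYP-D3(BJ)/def2-SVP in the gas phase; which barrier is the lower is said only for gaps over 1.0 kcal/mol; both kinds of energy are computed on one set of geometries, optimised at B3LYP-D3(BJ)/def2-SVP, with the harmonic frequencies from there; to get the zero-point-corrected energy, the harmonic vibrations' zero-point energy is added to the electronic energy.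

The 4-cyanophenyl member comes to a barrier of 38.1 kcal/mol in electronic energy, the cyclopentyl member to one of 43.4 kcal/mol: the two lie 5.3 kcal/mol apart, and the 4-cyanophenyl member has the lower barrier.

In the zero-point-corrected energy the barrier is 35.6 kcal/mol for the 4-cyanophenyl member and 40.8 kcal/mol for the cyclopentyl member; the 4-cyanophenyl member's is the lower by 5.2 kcal/mol.

Going from electronic energy to the zero-point-corrected energy, the barrier of the 4-cyanophenyl member moves by -2.5 kcal/mol, that of the cyclopentyl member by -2.6 kcal/mol; with its sign, as the cyclopentyl member's barrier less the 4-cyanophenyl member's, the gap reads +5.3 kcal/mol and then +5.2 kcal/mol: a move of 0.1 kcal/mol.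

Among 388 counted pairs that 307 reactions of the class form, the median size of a barrier's move is 2.5 kcal/mol, that of a gap's move 0.1 kcal/mol; 0.4 kcal/mol or less is the move of eight gaps in ten; 268 of the pairs have a gap that is called in electronic energy: in the zero-point-corrected energy the order is kept in 258 of these, turned round in none and too close to call in 10; this pair is among those counted.

With a further pair of the class in view, the gap in electronic energy carries over to the zero-point-corrected energy as it is, within 0.4 kcal/mol in eight cases of ten; against a gap's 0.1 kcal/mol, a barrier's own median move is 2.5 kcal/mol: twice as much or more; how true the harmonic treatment is lies outside these numbers.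

Worked on this pair: a move of 0.1 kcal/mol, within the allowance of 0.4 kcal/mol; the 4-cyanophenyl member has the lower barrier in electronic energy and in the zero-point-corrected energy alike: the order holds.

How often such an estimate holds was counted on some computed cases of the class; for further cases it may hold less often.

The electronic barriers are better taken from ωB97M-V/def2-TZVP, which on the same geometries gives 46.1 kcal/mol for the 4-cyanophenyl member and 49.7 kcal/mol for the cyclopentyl member.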